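`CC(=O)[C:8]1=[CH:9][C@H:2](C)[S:3](=O)(=O)[CH2:6]1`

We stand at the board and look at what sits on the atoms that react. C2 carries a methyl group and one hydrogen, and it is a stereocentre. It is bonded to S3 on one side and to C9 on the other. S3 is a sulfone sulfur with two oxygens, and its two carbon neighbours are C2 and C6. C6 is a methylene group that links S3 to C8. C8 carries the acetyl group and holds the ring double bond to C9, and C9 has one hydrogen. The ring as drawn has five members. Here is the whole change as drawn: `CC(=O)[C:8]1=[CH:9][C@H:2](C)[S:3](=O)(=O)[CH2:6]1>>CC(=O)[C:8](/[CH:9]=[CH:2]/C)=[CH2:6].O=[S:3]=O`.

As drawn, from left to right, this step is a cheletropic loss of sulfur dioxide from a 3-sulfolene to a diene.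

Let us read across the arrow. C2-S3 breaks. C6-S3 breaks. The sulfur leaves with its two oxygens as sulfur dioxide, and an open carbon chain stays behind. In that chain C2-C9 rises to a double bond, C8-C6 rises to a double bond, and C9-C8 drops to a single bond. The acetyl group stays on C8 and the methyl group stays on C2. C6 is now a terminal methylene, and the stereocentre at C2 is gone from the drawing.

The drawings leave some things open. How high is the barrier? Where along the path does the transition state lie? And do the two carbon-sulfur bonds change together or one after the other?

We need our conventions on the board. For the energies, unless something else is named, an energy here is an electronic energy at B3LYP-D3(BJ)/def2-SVP in the gas phase, and a barrier is counted from the minimum at the reactant end of the path. For the bonds, by bond order is meant the Wiberg bond order in the IAO basis.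

Now we follow the path from the reactant end. What we watch is the sulfur and its two carbon neighbours, C2 and C6.

50% into the stretch of the path in which the bonds change, the electronic energy at B3LYP-D3(BJ)/def2-SVP in the gas phase stands at 17.4 kcal/mol above the minimum at the reactant end of the path; C2-S3 is 2.38 Å long (bond order 0.34), C6-S3 is 2.04 Å long (0.54).

Next we look for the top of the climb. Where does the saddle point sit? The transition state lies at 57% of the stretch of the path in which the bonds change. How high is it? The calculation finds a barrier of 18.1 kcal/mol in electronic energy above the minimum at the reactant end of the path at B3LYP-D3(BJ)/def2-SVP in the gas phase. Beside that number we write a barrier of 31.3 kcal/mol in electronic energy above the minimum at the reactant end of the path at ωB97M-V/def2-TZVP//B3LYP-D3(BJ)/def2-SVP in the gas phase. Judged by how far the bond changes have come, the transition state is central.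

Let us take up the question of sequence for the two bonds to sulfur. C2-S3 is half changed at 46% of the stretch of the path in which the bonds change, and C6-S3 is half changed at 62% of that stretch. At the transition state, C2-S3 is further along than C6-S3.

What form does the whole passage take? The path runs in two stages through a single transition state, with no minimum between them.

On the far side of the saddle point we return to the sulfur and the two carbons that tied it to the chain.

98% into the stretch of the path in which the bonds change, the electronic energy at B3LYP-D3(BJ)/def2-SVP in the gas phase stands at 9.0 kcal/mol above the minimum at the reactant end of the path; C2-S3 is 2.86 Å long (bond order 0.05), C6-S3 is 2.75 Å long (0.08).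

At 98% of that stretch the path is not yet at its end: the energy there lies 9.4 kcal/mol above the minimum at the product end of the path. The step shows a reaction energy of -0.4 kcal/mol in electronic energy between the minima at the two ends of the path at B3LYP-D3(BJ)/def2-SVP in the gas phase. For steps of this kind the more reliable ωB97M-V/def2-TZVP puts the reaction energy about 13 kcal/mol higher than B3LYP-D3(BJ)/def2-SVP does, which would make it about +13 kcal/mol for this step. In electronic energy the step is therefore uphill, not downhill.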